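The forecaster pictured the step as a shift of the hydroperoxy oxygen from one outer allene carbon to the other. To the forecaster the hydroperoxy tail was a spectator. The forecaster reasoned that a four-membered ring would be needed at the transition state, with the oxygen bridging the two outer carbons. It reasoned that a shift of this kind through four centres should be costly, since the carbon skeleton would have to bend to let both outer carbons approach the same oxygen. The forecaster thought that an oxygen lone pair and the methyl group could help somewhat, but it expected neither to change the barrier much. Both partial bonds to oxygen were expected to be long. The forecaster assumed that the breaking bond would be the shorter of the two, because it thought this bond to begin from a shorter value. The forecaster judged that a bridging geometry close to symmetric should go with a central transition state.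

What the drawn structures themselves say can be set down plainly. The reaction is `C[C:2](=[C:4]=[CH2:7])[O:3]O>>C[C:2]#[C:4][CH2:7][O:3]O`. In the reactant `[CH2:7]=[C:4]=[C:2](C)[O:3]O` the oxygen O3 is bonded to C2, which also carries the methyl group, and C2, C4 and C7 make up the allene. In the product `C[C:2]#[C:4][CH2:7][O:3]O` O3 is bonded to the methylene carbon C7. Between the two pictures C7-O3 forms and O3-C2 breaks. The reacting atoms C2, C4, C7 and O3 form a ring of four atoms at the transition state.

Bond orders (Wiberg, IAO basis) and IAO charges are ours, at B3LYP-D3(BJ)/def2-SVP on the geometries of the RGD1 data set. The saddle point and the energies are that set's own: electronic energies at B3LYP-D3/TZVP in the gas phase, each side as the set optimised it. The set assigned the saddle point to this reaction with a trained classifier, and it reports no path followed from it at a DFT level.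

For the two bonds to oxygen, the calculation gives C7-O3 at 2.20 Å and O3-C2 at 2.14 Å at the transition state. The corresponding bond orders come out as a bond order of 0.41 for C7-O3 and a bond order of 0.35 for O3-C2. On the shares of change: C7-O3 stands at 42% of its change in bond order, and O3-C2 stands at 66% of its change in bond order. For the pair as a whole, the two forming and breaking bonds have made 54% of their change in bond order on average. The carbon skeleton at the saddle point shows a bond order of 1.51 for C7-C4 and a bond order of 2.31 for C4-C2. The charges found there are -0.33 e on O3, 0.11 e on C2 and -0.16 e on C7.

The energies come next. The calculation gives a barrier of 56.2 kcal/mol above the reactant. The two sides are separated by a reaction energy of 1.1 kcal/mol. For the back reaction the calculation gives a reverse barrier above the product that comes to 55.1 kcal/mol.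

The verdicts can now be taken item by item. On the forming bond: the blind forecast of 2.05 Å for C7-O3 at the transition state was 0.15 Å too short, which counts as a hit. On the breaking bond: the forecast of 1.95 Å for O3-C2 was 0.19 Å too short. On the position of the saddle point: the blind forecast that the transition state would be central holds: the saddle point is central. On the height of the barrier: the blind forecast of 38.0 kcal/mol for the barrier was 18.2 kcal/mol too low.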